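`Fc1cc(F)cc(-c2cccc([C:6]3=[CH:3][C:8](=[O:1])[C:10](=[O:2])[O:7]3)c2)c1`

Let me read the ring first. The ring has five atoms. C10 carries O2 as a carbonyl group and sits between O7 and C8. C8 carries O1 as a second carbonyl group. C3 is the ring methine, double-bonded to C6. C6 bears the aryl group and is bonded to the ring oxygen O7. The aryl group itself bears a second ring with two fluorines.

I write the step down: `Fc1cc(F)cc(-c2cccc([C:6]3=[CH:3][C:8](=[O:1])[C:10](=[O:2])[O:7]3)c2)c1>>Fc1cc(F)cc(-c2cccc([C:6]([CH:3]=[C:8]=[O:1])=[O:7])c2)c1.[C-:10]#[O+:2]`. As drawn, from left to right, this step is a loss of carbon monoxide from a furan-2,3-dione to an alpha-oxoketene.

Two bonds break, O7-C10 and C10-C8. Both meet at C10. I commit to that: C10 leaves with O2. On the right, C6 carries O7 as a ketone and C8 carries O1 as the ketene end.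

The forecaster reasoned that C10-C8 was the weakest ring bond because it joined two carbonyl carbons. It thought partial double-bond character would make O7-C10 resist stretching longer. The forecaster concluded that C10-C8 would lengthen first, and that O7-C10 would give way only after the transition state. That order should give two recognisable stages of cleavage under one transition state. It reasoned that stable fragments should put the transition state centrally on the path. The forecaster guessed a figure for the barrier as well.

Now I walk the path from the reactant end. What follows is electronic energy at B3LYP-D3(BJ)/def2-SVP in the gas phase wherever nothing else is named, with each barrier counted from the minimum at the reactant end of the path. By bond order is meant the Wiberg bond order in the IAO basis, by charge the IAO charge.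

My eye goes to C10, where both bonds meet. 2% into the stretch of the path in which the bonds change, the electronic energy at B3LYP-D3(BJ)/def2-SVP in the gas phase stands at 5.8 kcal/mol above the minimum at the reactant end of the path; O7-C10 is 1.49 Å long (bond order 0.86), C10-C8 is 1.62 Å long (0.83).

Which of the two bonds at C10 goes sooner? The blind forecast that C10-C8 would change before O7-C10 along the path does not hold: along the path O7-C10 changes before C10-C8. O7-C10 is half changed at 26% of the stretch of the path in which the bonds change, and C10-C8 is half changed at 43% of that stretch. The blind forecast that the path would run in two stages does not hold: along the path the bonds change in one stage.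

Where does the transition state lie? The transition state lies at 49% of the stretch of the path in which the bonds change. At the transition state, C10-C8 is less advanced than O7-C10. For the position along the path, the blind forecast that the transition state would be central does not hold: judged by how far the bond changes have come, the transition state is late.

How high is the saddle point? The calculation gives a barrier in electronic energy above the minimum at the reactant end of the path at B3LYP-D3(BJ)/def2-SVP in the gas phase that comes to 28.2 kcal/mol. Beside it stands a barrier in electronic energy above the minimum at the reactant end of the path at ωB97M-V/def2-TZVP//B3LYP-D3(BJ)/def2-SVP in the gas phase that comes to 27.9 kcal/mol. As to the height, the blind forecast of 30.0 kcal/mol for the barrier in electronic energy above the minimum at the reactant end of the path at B3LYP-D3(BJ)/def2-SVP in the gas phase was 1.8 kcal/mol too high, which counts as a hit.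

I go on along the path and keep to C10. 74% into the stretch of the path in which the bonds change, the electronic energy at B3LYP-D3(BJ)/def2-SVP in the gas phase stands at 25.8 kcal/mol above the minimum at the reactant end of the path; O7-C10 is 2.30 Å long (bond order 0.12), C10-C8 is 2.41 Å long (0.13). The point at 74% of that stretch is not the path's end: its energy stands 6.9 kcal/mol above the minimum at the product end of the path. The step carries a reaction energy in electronic energy between the minima at the two ends of the path at B3LYP-D3(BJ)/def2-SVP in the gas phase that comes to 18.9 kcal/mol.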